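`O=[C:4]=[CH:3]Cl.Fc1cc(F)cc([CH:1]=[O:6])c1`

On C3 sit a chlorine and a hydrogen, and its neighbour C4 carries the doubly bonded oxygen of the ketene. On the other partner, C1 is the aldehyde carbon, with a hydrogen and an aryl ring on it, and O6 is the aldehyde oxygen. That ring has two fluorines, each meta to the carbon that joins C1. The whole change is `O=[C:4]=[CH:3]Cl.Fc1cc(F)cc([CH:1]=[O:6])c1>>O=[C:4]1[C@H:3](Cl)[C@@H:1](c2cc(F)cc(F)c2)[O:6]1`. Two bonds form, C3-C1 and C4-O6. C3-C4 drops to a single bond, and C1-O6 drops to a single bond. The drawn product has a four-membered ring holding one oxygen and a carbonyl group, so it is a beta-lactone.

From these structures one would expect a cycloaddition with both bonds forming across one transition state. The forecaster reasoned that C4 would be the electrophilic centre and that the chlorine on C3 would sharpen that character. It reasoned that O6 would be the natural nucleophile. The forecaster expected C4-O6 to change first, with C3 swinging in to bind C1 only once that bond was well along. It reasoned that the path would run in two stages: carbon-oxygen bond formation across the saddle point, then closure of the carbon-carbon bond. The forecaster judged that the transition state would be central. The forecaster also reasoned that the two fluorines would make O6 a poorer nucleophile and push the barrier upward. The gas phase should give no help with the charge separation, and the forecaster expected a barrier raised further by that.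

Now for the path itself, where energies are given in electronic energy at B3LYP-D3(BJ)/def2-SVP in the gas phase, unless something else is named, and a barrier is counted from the complex of the two partners. By bond order is meant the Wiberg bond order in the IAO basis, by charge the IAO charge.

Start with the two contacts between the partners at the reactant end: at 2% of the stretch of the path in which the bonds change the electronic energy at B3LYP-D3(BJ)/def2-SVP in the gas phase is 10.4 kcal/mol above the complex of the two partners, with C3-C1 at 2.81 Å (bond order 0.03), C4-O6 at 2.16 Å (0.12). The next thing to look at is the same pair of contacts at the top of the climb. At 27% of that stretch the energy is 17.2 kcal/mol, with C3-C1 at 2.58 Å (bond order 0.20), C4-O6 at 1.65 Å (0.55).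

For the height of this step, the calculation gives a barrier of 17.2 kcal/mol in electronic energy above the complex of the two partners at B3LYP-D3(BJ)/def2-SVP in the gas phase. Next to it stands a barrier of 21.8 kcal/mol in electronic energy above the complex of the two partners at ωB97M-V/def2-TZVP//B3LYP-D3(BJ)/def2-SVP in the gas phase. The blind forecast of 27.0 kcal/mol for the barrier in electronic energy above the complex of the two partners at B3LYP-D3(BJ)/def2-SVP in the gas phase came out 9.8 kcal/mol too high.

Where does the saddle point lie on the way across? The transition state comes at 27% of the stretch of the path in which the bonds change. The blind forecast that the transition state would be central does not hold: judged by how far the bond changes have come, the transition state is early.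

Do the two new bonds change together or one after the other? At the transition state, C3-C1 is less advanced than C4-O6. C4-O6 reaches half of its change at 26% of the stretch of the path in which the bonds change, and C3-C1 reaches half of its change at 56% of that stretch. Taking the sequence of the two bonds, the blind forecast that C4-O6 would change before C3-C1 along the path holds: along the path C4-O6 changes before C3-C1.

That leaves the shape of the whole path. The forecast that the path would run in two stages does not hold: the path runs in one stage.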